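Start with the bonds: in `[H]/[N:1]=[C:7](/[C:6](N)=[CH:8]\C)[N:9](C)C>>C[CH:8]([C:6](N)=[C:7]=[NH:1])[N:9](C)C`, N9-C8 has to form and N9-C7 has to break. Look at what that asks of the atoms. In the reactant N9, the nitrogen of the dimethylamino group, sits on C7, and C7 also carries N1 and C6. In the product the same nitrogen sits on C8, which also bears a methyl group and a hydrogen. You can see the change in one line: the dimethylamino group moves from one end of the chain C7, C6, C8 to the other. C6 stands in the middle and carries its amino group on both sides.

What else has to change? C6-C8 drops to a single bond, and C7-C6 rises to a double bond. C7-N1 is drawn double on both sides. In the product, then, C7 stands between two double bonds, one to C6 and one to N1. And the shape of the shift? At the transition state N9, C7, C6 and C8 make up a ring of four atoms, and C7-N1 lies outside that ring.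

So what is open for us? Where on the path does the transition state lie? How high does it stand? And do the two bonds at N9 change at once, or one after the other? Let us walk the path from the reactant end and keep our eyes on those two bonds.

You need two conventions for the walk. Barriers are counted from the minimum at the reactant end of the path; unless something else is named they are given in electronic energy, in the gas phase, at B3LYP-D3(BJ)/def2-SVP. Also, bond orders are Wiberg bond orders in the IAO basis.

Here is our opening stop, with both bonds at N9 in view. 26% into the stretch of the path in which the bonds change, the electronic energy at B3LYP-D3(BJ)/def2-SVP in the gas phase stands at 32.7 kcal/mol above the minimum at the reactant end of the path; N9-C8 is 2.47 Å long (bond order 0.03), N9-C7 is 1.43 Å long (0.99).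

Now for the transition state. Where does it lie? The transition state lies at 50% of the stretch of the path in which the bonds change, and judged by how far the bond changes have come, the transition state is central.

Read the two bonds at N9 again at the top of the climb. 50% into the stretch of the path in which the bonds change, the electronic energy at B3LYP-D3(BJ)/def2-SVP in the gas phase stands at 65.1 kcal/mol above the minimum at the reactant end of the path; N9-C8 is 1.90 Å long (bond order 0.55), N9-C7 is 1.53 Å long (0.85).

How high is that top? The climb comes out as a barrier of 65.1 kcal/mol in electronic energy above the minimum at the reactant end of the path at B3LYP-D3(BJ)/def2-SVP in the gas phase. Right beside it stands a barrier of 64.2 kcal/mol in electronic energy above the minimum at the reactant end of the path at ωB97M-V/def2-TZVP//B3LYP-D3(BJ)/def2-SVP in the gas phase.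

Now take the question of sequence. Do the two bonds at N9 move at once? Along the path N9-C8 changes before N9-C7. You can put marks on this: N9-C8 reaches half of its change at 49% of the stretch of the path in which the bonds change, and N9-C7 reaches half of its change at 74% of that stretch.

Is there a resting place on the way? The path runs in two stages through a single transition state, with no minimum between them.

One more stop remains for us, and you should read the same two bonds there. 99% into the stretch of the path in which the bonds change, the electronic energy at B3LYP-D3(BJ)/def2-SVP in the gas phase stands at 38.3 kcal/mol above the minimum at the reactant end of the path; N9-C8 is 1.47 Å long (bond order 0.96), N9-C7 is 2.32 Å long (0.08). At 99% of that stretch the path is not yet at its end: the energy there lies 8.3 kcal/mol above the minimum at the product end of the path. For the whole step the calculation gives a reaction energy of 30.0 kcal/mol in electronic energy between the minima at the two ends of the path at B3LYP-D3(BJ)/def2-SVP in the gas phase.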